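`CC[C@@:4]1(c2cccc([N+](=O)[O-])c2)[CH2:9][C:6](=O)[O:7]1`

In the drawn reactant, C4 carries an ethyl group and a phenyl ring with a nitro group at its meta position, and it is bonded to the ring oxygen O7 and to the methylene carbon C9. C6 is the carbonyl carbon of the lactone, joined to both O7 and C9, so the ring has four atoms: C4, C9, C6 and O7. The step as drawn is `CC[C@@:4]1(c2cccc([N+](=O)[O-])c2)[CH2:9][C:6](=O)[O:7]1>>CC[C:4](c1cccc([N+](=O)[O-])c1)=[O:7].O=[C:6]=[CH2:9]`. Read across the arrow, C9-C4 breaks and O7-C6 breaks. C9-C6 rises to a double bond, and C4-O7 rises to a double bond. C4 ends as the carbonyl carbon of a ketone that keeps the ethyl group and the substituted phenyl ring, while C6 and C9 end as the two carbons of ketene. The step drawn here, read from left to right, is a [2+2] cycloreversion of a beta-lactone to a ketene and a carbonyl compound.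

The saddle point of this step and the minima on both sides were optimised at B3LYP-D3(BJ)/def2-SVP in the gas phase. The levels PBE0-D3(BJ)/def2-TZVP and ωB97X-D/def2-TZVP are single points on those geometries. What does each single point do to the barrier of the geometry's own level? How high is the barrier at each level? And what reaction energy stands beside it?

Barriers are counted from the reactant at its lowest located minimum; unless something else is named they are given in electronic energy, in the gas phase, at B3LYP-D3(BJ)/def2-SVP. For the first of the two single points, going from B3LYP-D3(BJ)/def2-SVP to PBE0-D3(BJ)/def2-TZVP//B3LYP-D3(BJ)/def2-SVP, in electronic energy in the gas phase, raises the barrier, counted from the reactant at its lowest located minimum, by 3.6 kcal/mol. For the second, going from B3LYP-D3(BJ)/def2-SVP to ωB97X-D/def2-TZVP//B3LYP-D3(BJ)/def2-SVP, in electronic energy in the gas phase, raises the barrier, counted from the reactant at its lowest located minimum, by 7.3 kcal/mol.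

Now the barriers themselves. Keeping the structures of the saddle point and of the minima on both sides as B3LYP-D3(BJ)/def2-SVP gave them, the barrier in electronic energy above the reactant at its lowest located minimum in the gas phase is 48.5 kcal/mol at B3LYP-D3(BJ)/def2-SVP, 52.1 kcal/mol at PBE0-D3(BJ)/def2-TZVP and 55.8 kcal/mol at ωB97X-D/def2-TZVP.

The remaining question concerns the two sides of the arrow, with the lactone `CC[C@@]1(c2cccc([N+](=O)[O-])c2)CC(=O)O1` on the left and `CCC(=O)c1cccc([N+](=O)[O-])c1` and `C=C=O` as separate molecules on the right. The geometry's own level gives a 26.0 kcal/mol reaction energy in electronic energy between the separate, relaxed molecules of the two sides at B3LYP-D3(BJ)/def2-SVP in the gas phase. The first single point gives a 29.9 kcal/mol reaction energy in electronic energy between the separate, relaxed molecules of the two sides at PBE0-D3(BJ)/def2-TZVP//B3LYP-D3(BJ)/def2-SVP in the gas phase. The second gives a 26.5 kcal/mol reaction energy in electronic energy between the separate, relaxed molecules of the two sides at ωB97X-D/def2-TZVP//B3LYP-D3(BJ)/def2-SVP in the gas phase.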